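The two molecules as drawn are `COC(=O)[N:9]=[N+:6]=[N-:1]` and `CC[CH:8]=[C:4](C)C`. In the azide the ester group sits on N9, N6 stands in the middle of the nitrogen chain, and N1 at its end carries no group. In the alkene C4 carries two methyl groups, while C8 carries an ethyl group and one hydrogen. In the names of the paths, C4 is the methyl-bearing carbon, N9 the substituted nitrogen and N1 the terminal nitrogen.

Which bonds can form between these two molecules? The two ends of the nitrogen chain can meet the two alkene carbons in two ways. On the methyl-bearing carbon at terminal nitrogen path, `COC(=O)[N:9]=[N+:6]=[N-:1].CC[CH:8]=[C:4](C)C>>CC[C@H:8]1[N:9](C(=O)OC)[N:6]=[N:1][C:4]1(C)C`, N9-C8 forms and N1-C4 forms. On the methyl-bearing carbon at substituted nitrogen path, `COC(=O)[N:9]=[N+:6]=[N-:1].CC[CH:8]=[C:4](C)C>>CC[C@@H:8]1[N:1]=[N:6][N:9](C(=O)OC)[C:4]1(C)C`, N9-C4 forms and N1-C8 forms. Each product has a five-membered ring of three nitrogens and two carbons: `CC[C@H:8]1[N:9](C(=O)OC)[N:6]=[N:1][C:4]1(C)C` on the one path and `CC[C@@H:8]1[N:1]=[N:6][N:9](C(=O)OC)[C:4]1(C)C` on the other. On both paths C8-C4 drops to a single bond, and N9-N6 drops to a single bond.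

How should the two paths compare? The forecaster reasoned that the ester group would lower the orbitals of the azide. It reasoned that the filled orbital of the alkene would then meet the empty orbital of the azide, and that this empty orbital would be concentrated at N1. The forecaster thought that N1 would be the electrophilic end and that N9 would be the nucleophilic end. The forecaster argued that the two methyl groups on C4 would push electron density toward C8 and that the filled orbital would have its larger lobe at C8. It reasoned that C4 would best carry a developing positive charge as a tertiary carbon. The forecaster judged that N1 with C8 and N9 with C4 would match these lobes and charges, while the rival pairing would be mismatched. It judged that bringing the ester group up against C4 would cost something and that the match would outweigh this cost. The forecaster expected that the methyl-bearing carbon at substituted nitrogen path would have the lower barrier.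

Now the barriers. Energies are given in electronic energy at ωB97M-V/def2-TZVP//B3LYP-D3(BJ)/def2-SVP in the gas phase and a barrier is counted from the separated molecules, unless something else is named. The blind forecast that the methyl-bearing carbon at substituted nitrogen path would have the lower barrier does not hold: the barrier in electronic energy above the separated molecules at ωB97M-V/def2-TZVP//B3LYP-D3(BJ)/def2-SVP in the gas phase on the methyl-bearing carbon at substituted nitrogen path, 19.5 kcal/mol, and that on the methyl-bearing carbon at terminal nitrogen path, 20.2 kcal/mol, are about the same.

What do the two transition states look like? At each of them the reacting atoms form a ring of five atoms. In the optimised geometry, N9-C8 at the transition state of the methyl-bearing carbon at terminal nitrogen path, 2.26 Å, is longer than N1-C4, 2.09 Å. Across the fork, N9-C4 at the transition state of the methyl-bearing carbon at substituted nitrogen path, 2.26 Å, is longer than N1-C8, 2.17 Å.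

Where along the path do these structures stand? The bond orders are of Wiberg's kind, in the IAO basis, at B3LYP-D3(BJ)/def2-SVP. The transition state is early in both paths. Set side by side, the two paths are about the same in the mean share of their change in bond order that the two forming bonds have made and the synchronicity, all at the transition state.

How far apart do the two barriers stand? In the calculation, the barrier in electronic energy above the separated molecules at ωB97M-V/def2-TZVP//B3LYP-D3(BJ)/def2-SVP in the gas phase of the methyl-bearing carbon at terminal nitrogen path and that of the methyl-bearing carbon at substituted nitrogen path lie 0.7 kcal/mol apart, which counts as about the same. The methyl-bearing carbon at substituted nitrogen path and the methyl-bearing carbon at terminal nitrogen path lie too close to name a winner.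

Do the two ring products differ in energy? The reaction energy in electronic energy between the separate, relaxed molecules of the two sides at ωB97M-V/def2-TZVP//B3LYP-D3(BJ)/def2-SVP in the gas phase on the methyl-bearing carbon at substituted nitrogen path, -34.2 kcal/mol, and that on the methyl-bearing carbon at terminal nitrogen path, -34.1 kcal/mol, are about the same.

One question remains: how do the barriers read at the level used for the geometries? The barrier in electronic energy above the separated molecules at B3LYP-D3(BJ)/def2-SVP in the gas phase on the methyl-bearing carbon at substituted nitrogen path, 11.8 kcal/mol, and that on the methyl-bearing carbon at terminal nitrogen path, 12.6 kcal/mol, are about the same.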